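Two dienes are compared here, and each meets the same partner. In `[CH2:9]=[CH:4][C:8](=[CH2:7])F` a fluorine sits on C8, and in `C=CC(=C)Br` a bromine sits on that carbon. The partner `[CH2:6]=[CH:2]C(=O)NC` carries an amide group on C2, and its other alkene carbon, C6, is a bare methylene end. The fluoro reaction is drawn as `F[C:8]([CH:4]=[CH2:9])=[CH2:7].CNC(=O)[CH:2]=[CH2:6]>>CNC(=O)[C@@H:2]1[CH2:9][CH:4]=[C:8](F)[CH2:7][CH2:6]1`, and the bromo reaction differs from it in the halogen alone. Two bonds form, C9-C2 and C7-C6, and they close a six-membered ring. In the same step C4-C8 rises to a double bond, while C9-C4, C8-C7 and C2-C6 each drop to a single bond. The halogen stands on C8, which forms no bond to the partner. C8 lies directly next to C7, an end of the forming bond C7-C6, and C4 separates it from C9. Each reaction runs on an endo path, with the amide carbonyl group s-cis to the C2-C6 double bond and the reacting atoms in a ring of six atoms.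

From the structures alone, one would look to what each halogen does to the electrons of the diene. The forecaster reasoned that fluorine would pull density out of the diene framework and weaken its interaction with the amide partner. The forecaster argued that the lone-pair donation of fluorine would do too little at C7 and C9 to make up for this. Bromine was thought to withdraw far less and to leave the diene closer to the unsubstituted parent. The forecaster expected bromine to cope better with charge separation on the diene side near C8. The forecaster concluded that the bromo member would have the lower barrier by a margin that it also guessed.

Unless something else is named, an energy here is an electronic energy at ωB97M-V/def2-TZVP on geometries from B3LYP-D3(BJ)/def2-SVP in the gas phase, and a barrier is counted from the separated molecules. Concerning the direction of the effect, the blind forecast that the bromo member would have the lower barrier holds: the barrier in electronic energy above the separated molecules at ωB97M-V/def2-TZVP//B3LYP-D3(BJ)/def2-SVP in the gas phase for the fluoro member, 19.1 kcal/mol, is higher than that for the bromo member, 17.8 kcal/mol. The blind forecast of 1.5 kcal/mol for the gap by which the bromo member would lie below the other, both barriers taken in electronic energy above the separated molecules at ωB97M-V/def2-TZVP//B3LYP-D3(BJ)/def2-SVP in the gas phase, came out 0.2 kcal/mol too large, which counts as a hit.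

With fluorine exchanged for bromine on C8, the barrier in electronic energy above the separated molecules at ωB97M-V/def2-TZVP//B3LYP-D3(BJ)/def2-SVP in the gas phase of the bromo member lies 1.3 kcal/mol below that of the fluoro member. Beside that stands a second pair of barriers: the barrier in electronic energy above the separated molecules at B3LYP-D3(BJ)/def2-SVP in the gas phase for the fluoro member, 12.2 kcal/mol, is higher than that for the bromo member, 10.9 kcal/mol.

The transition states come next. By bond order is meant the Wiberg bond order in the IAO basis, by charge the IAO charge, at B3LYP-D3(BJ)/def2-SVP. The transition state is early in both members. The questions at these saddle points start at C7-C6, the bond that reaches the halogen-bearing carbon through C7, and go on to C9-C2. In the calculation, the two members are about the same in the mean share of their change in bond order that the two forming bonds have made, the charge on C9, the charge on C2, the charge on C6 and the synchronicity, all at the transition state. At the end of the step, the reaction energy in electronic energy between the separate, relaxed molecules of the two sides at ωB97M-V/def2-TZVP//B3LYP-D3(BJ)/def2-SVP in the gas phase for the bromo member, -48.7 kcal/mol, is lower than that for the fluoro member, -47.3 kcal/mol. Attention returns to C7, the neighbour of C8, where the charge on C7 at the transition state of the bromo member, -0.26 e, is more positive than that at the transition state of the fluoro member, -0.30 e.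

Does the barrier go along with the charge on C7 in this pair?

In this pair the lower barrier in electronic energy above the separated molecules at ωB97M-V/def2-TZVP//B3LYP-D3(BJ)/def2-SVP in the gas phase goes with the less negative charge on C7 at the transition state.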